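`Cl[C:1]#[N+:3][N-:7]c1ccccc1.CCOC[C:9]#[CH:2]`

Student: Which atoms take part when these two molecules react, and what becomes of them along the way?

Tutor: Start with the ring of five atoms in which the bonds change: C1, N3, N7, C9 and C2, as labelled in the reaction as drawn, `Cl[C:1]#[N+:3][N-:7]c1ccccc1.CCOC[C:9]#[CH:2]>>CCOC[c:9]1[n:7](-c2ccccc2)[n:3][c:1](Cl)[cH:2]1`. As drawn, from left to right, this step is a 1,3-dipolar cycloaddition of a nitrile imine to an alkyne.

Take the two partners one at a time. In `Cl[C:1]#[N+:3][N-:7]c1ccccc1` the chain runs from the chlorine through C1 to N3 and on to N7. C1 holds the chlorine, N3 carries a formal plus charge, N7 carries a formal minus charge and the phenyl ring, and C1-N3 is drawn as a triple bond. In `CCOC[C:9]#[CH:2]` C9 and C2 are the two carbons of the triple bond: C2 is the terminal carbon with its hydrogen, and C9 holds the ethoxymethyl group.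

Now read the product, `CCOC[c:9]1[n:7](-c2ccccc2)[n:3][c:1](Cl)[cH:2]1`. Two bonds form, C1-C2 and N7-C9, and they close the ring. The chlorine stays on C1, the phenyl ring on N7 and the ethoxymethyl group on C9, and C2 keeps its hydrogen. N3 stands between C1 and N7. In this drawing C1-N3 and C2-C9 are ring bonds, with the triple bonds of the two partners gone.

So much can be read from the drawing. What it leaves open is how the energy runs along the way and how the two new bonds share the path. For the path, energies are given in electronic energy at B3LYP-D3(BJ)/def2-SVP in the gas phase and a barrier is counted from the complex of the two partners, unless something else is named. Likewise, bond orders are Wiberg bond orders in the IAO basis and charges are IAO charges.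

Where does the transition state lie? The transition state is reached at 15% of the stretch of the path in which the bonds change. Look at C1-C2 and N7-C9 at that point: 15% into the stretch of the path in which the bonds change, the electronic energy at B3LYP-D3(BJ)/def2-SVP in the gas phase stands at 5.9 kcal/mol above the complex of the two partners; C1-C2 is 2.34 Å long (bond order 0.20), N7-C9 is 2.63 Å long (0.12). The climb comes out as a barrier of 5.9 kcal/mol above the complex of the two partners, in electronic energy at B3LYP-D3(BJ)/def2-SVP in the gas phase. Beside it the calculation has a barrier of 8.7 kcal/mol above the complex of the two partners, in electronic energy at ωB97M-V/def2-TZVP//B3LYP-D3(BJ)/def2-SVP in the gas phase.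

How far have the forming bonds come at the transition state, going by bond order? The two forming bonds have made 12% of their change in bond order at the transition state, on average: by that measure (under 40% early, over 60% late) it is early; where it lies on the way, in per cent of the stretch, is another measure.

Do the two new bonds change together, or one after the other? Along the path C1-C2 changes before N7-C9. C1-C2 is half changed at 40% of the stretch of the path in which the bonds change, and N7-C9 is half changed at 59% of that stretch. Along the path the bonds change in one stage.

Look once more at the distances C1-C2 and N7-C9: 49% into the stretch of the path in which the bonds change, the electronic energy at B3LYP-D3(BJ)/def2-SVP in the gas phase stands at 14.0 kcal/mol below the complex of the two partners; C1-C2 is 1.74 Å long (bond order 0.83), N7-C9 is 2.28 Å long (0.49). From the point at 49% of that stretch the energy has 92.9 kcal/mol yet to fall to the minimum at the product end of the path. The calculation gives a -106.9 kcal/mol reaction energy between the minima at the two ends of the path, in electronic energy at B3LYP-D3(BJ)/def2-SVP in the gas phase.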